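Bonds to make and break, read off `FC(F)(F)[C:3]#[N+:4][S-:5].CS(=O)(=O)[C:2]#[N:6]>>CS(=O)(=O)[c:2]1[s:5][n:4][c:3](C(F)(F)F)[n:6]1`: C3-N6 forms and S5-C2 forms, and those are the two bonds that form. Nothing breaks outright. C3-N4 and N6-C2 both survive into the product, each drawn as a triple bond on the left and as a bond of the ring on the right.

Now the molecules. The nitrile sulfide `FC(F)(F)[C:3]#[N+:4][S-:5]` is a chain of carbon, nitrogen and sulfur, C3, N4 and S5 in that order, with a formal plus on N4 and a formal minus on S5. The nitrile `CS(=O)(=O)[C:2]#[N:6]` has a cyano group made of C2 and N6, and C2 is bonded to the sulfur of a methylsulfonyl group. The product `CS(=O)(=O)c1nc(C(F)(F)F)ns1` is a neutral five-membered ring, and that ring holds one sulfur, two nitrogens and two carbons.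

As drawn, from left to right, this step is a 1,3-dipolar cycloaddition of a nitrile sulfide to a nitrile.

Going round the new ring from the sulfur: S5, N4, C3, N6, C2, and back to S5. The link between N4 and S5 comes straight from the nitrile sulfide and is among none of the changes. Both ends of that chain get used: C3 bonds to the nitrogen of the nitrile, S5 to its carbon.

Next, what sits on the reacting atoms. C3 bears a trifluoromethyl group, three fluorines on one carbon, on both sides of the arrow. C2 bears the methylsulfonyl group, on both sides as well, and the sulfur of that group has two oxygens and a methyl group on it. Note to self: there are two sulfurs here, so keep them apart. S5 is the reacting one, and the sulfonyl sulfur carries no label. N6 is the bare end of the cyano group, and N4 and S5 bear no substituent either.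

Each new bond therefore joins a substituted carbon to a ring atom with no substituent: C3, with its trifluoromethyl group, to N6, and C2, with its methylsulfonyl group, to S5. In the product, C3 stands between N4 and N6, and C2 stands between N6 and S5. The formal charges on N4 and S5 are gone from the drawn product.

A bond's progress is the share made of its change in Wiberg bond order from end to end of the path; the energies, electronic, in the gas phase, at B3LYP-D3(BJ)/def2-SVP, count from the complex of the two partners. The step has a barrier of 3.7 kcal/mol and a reaction energy of -60.4 kcal/mol. The saddle point in numbers: C3-N6 2.30 Å (bond order 0.17) and S5-C2 2.57 Å (bond order 0.24). At the saddle point the two forming bonds have come 16% of their way on the mean; its class, 55 steps computed alike, has a median of 20%, with eight of ten from 17% to 22%: this step lies at the lower edge of that span, within a point of its end. These steps split at their median reaction energy, -51.7 kcal/mol: the more downhill half has its saddle points at a median of 18%, the other half at 21%: in this class the bonds have come less far at the saddle points of the more downhill steps; this step is of the more downhill half. Beside two other classes computed alike, from the most downhill on, each with its median reaction energy and the median of how far the bonds have come at its saddle points: this step's own class, 55 steps: -51.7 kcal/mol, 20%; 53 steps of the kind a 1,3-dipolar cycloaddition of a diazo compound to an imine: -14.6 kcal/mol, 37%; 60 steps of the kind a four-centre elimination of a hydrogen halide: +14.1 kcal/mol, 50%. Eight of ten or more of the steps of this step's class keep within 3 points of its median; allow for as much on a next step of the class; less far the more downhill that next step is. This step's reaction energy is better taken from ωB97M-V/def2-TZVP, which on the same geometries gives -68.9 kcal/mol. At ωB97M-V/def2-TZVP the median reaction energy for this step's class would be about -60 kcal/mol in place of -51.7 kcal/mol.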